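Let us put the step on the board and stand back for a moment: `C=[CH:2][CH2:3]/[N:7]=[CH:9]\[CH3:6]>>[N:7]([CH:9]=[CH2:6])=[CH2:3].C=[CH2:2]`.

The forecaster pictured one cyclic shift around the six atoms C2, C3, N7, C9, C6 and H6. We can check the drawing ourselves. In the reactant C3 is bonded to C2 and to N7, N7 is doubly bonded to C9, and C9 carries C6, the carbon that holds H6. Going across the arrow, C2-H6 forms while C6-H6 and C3-C2 break. C6-C9 rises to a double bond, C9-N7 drops to a single bond and C3-N7 rises to a double bond. Ethene leaves, carrying the former H6 on C2.

Now the forecaster's line of thought on the height of the pass. The forecaster reasoned that no charge separation would develop. It expected the ring nitrogen to make H6 somewhat easier to move. It also expected the strong new double bond at C3-N7 to trim the barrier against an all-carbon analogue. The forecaster argued that severing the unactivated single bond C3-C2 should remain the costly item. Those two opposing terms should set the barrier, in the forecaster's view.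

For the geometry, the forecaster pictured H6 roughly midway between C6 and C2. It expected C3-C2 to be stretched in the manner of a pericyclic cleavage, with the bond still incomplete in its breaking. The forecaster judged the step to be close to thermoneutral and the bond changes to be balanced. It concluded that the transition state should sit centrally along the path.

Now we open the calculation and take the distances one at a time, beginning with the travelling hydrogen. On its way out of the methyl carbon, the calculation has a C6-H6 distance of 1.10 Å at the reactant end of the path, and then a C6-H6 distance of 1.79 Å at the transition state.

We look next at the carbon that receives it. The finished bond in ethene comes to a C2-H6 distance of 1.09 Å at the product end of the path. Going back along the path, we find a C2-H6 distance of 1.18 Å at the transition state. The forecast of 1.42 Å for C2-H6 came out 0.24 Å too long.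

Now the carbon-carbon bond that is cut. The optimised structures give a C3-C2 distance of 1.51 Å at the reactant end of the path, and then a C3-C2 distance of 1.81 Å at the transition state. The forecast of 2.05 Å for C3-C2 came out 0.24 Å too long.

How high is the pass, then? Barriers are counted from the minimum at the reactant end of the path; unless something else is named they are given in electronic energy, in the gas phase, at M06-2X/def2-TZVP//B3LYP-D3(BJ)/def2-SVP. On the geometries optimised at B3LYP-D3(BJ)/def2-SVP, the saddle point's and those of the minima on both sides, the barrier in electronic energy above the minimum at the reactant end of the path in the gas phase comes to 61.7 kcal/mol at B3LYP-D3(BJ)/def2-SVP, 70.2 kcal/mol at ωB97M-V/def2-TZVP and 68.1 kcal/mol at M06-2X/def2-TZVP. The blind forecast of 43.0 kcal/mol for the barrier in electronic energy above the minimum at the reactant end of the path at M06-2X/def2-TZVP//B3LYP-D3(BJ)/def2-SVP in the gas phase came out 25.1 kcal/mol too low.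

For the step as a whole, the calculation has a 25.1 kcal/mol reaction energy in electronic energy between the minima at the two ends of the path at M06-2X/def2-TZVP//B3LYP-D3(BJ)/def2-SVP in the gas phase. At this level the step is more uphill than the forecaster's guess of close to thermoneutral.

What remains is the look of the saddle point, and for that we turn to bonding. The bond orders are of Wiberg's kind, in the IAO basis and the charges are IAO charges, at B3LYP-D3(BJ)/def2-SVP. Around the hydrogen we read a C2-H6 bond order of 0.72 at the transition state and a C6-H6 bond order of 0.19. Next comes a C3-C2 bond order of 0.62. The remaining ring bonds show a C6-C9 bond order of 1.48, a C9-N7 bond order of 1.46 and a C3-N7 bond order of 1.31.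

We can also write these as progress. C2-H6 has made 75% of its change in bond order, C6-H6 has made 80% of its change in bond order and C3-C2 has made 39% of its change in bond order. On the sequence of events, along the path C6-H6 and C2-H6 change together. Meanwhile along the path C2-H6 changes before C3-C2. Along the path the bonds change in one stage, with a synchronicity of 0.80 at the transition state. On average the three forming and breaking bonds stand at 65% of their change in bond order at the transition state. The blind forecast that the transition state would be central does not hold: this is a late transition state.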